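`C/C=[C:2](\C)[O:1][C:3](N)=[CH2:9]`

Groups at the reacting atoms as drawn, noted for later me: an amino group on C3, a methyl group on C2, and O1 bridging those two carbons, in `C/C=[C:2](\C)[O:1][C:3](N)=[CH2:9]>>C/C=[C:2](\C)[CH2:9][C:3](N)=[O:1]`. A class here gathers steps in which the same bonds change; in this step a carbon-carbon bond forms, a carbon-oxygen bond breaks, a carbon-oxygen single bond becomes a double bond and a carbon-carbon double bond becomes a single bond; its fellow members are steps that start from one molecule, from a public data set, recomputed here. In the steps of one class the same bonds change and the same ones share an atom; the members have at most 10 non-hydrogen atoms. The reactant is an ether whose oxygen O1 carries two alkenyl arms. On one side stands C3, with its amino group and a double bond to C9, a terminal methylene carbon with two hydrogens. On the other side stands C2, with its methyl group and a double bond to a carbon bearing one hydrogen and one methyl group. C2 and C9 are the two ends of the chain C2, O1, C3, C9. In the step, C2-O1 breaks, C2-C9 forms, C3-O1 rises to a double bond and C3-C9 drops to a single bond. At the saddle point these reacting atoms form a ring of four atoms. The product is an amide: C3 now bears O1 as a carbonyl oxygen beside its amino group, and the new C2-C9 bond makes C9 a methylene link between C3 and C2. In this class one molecule passes through the saddle point; its barriers here are measured from the minimum at the reactant end of the path, at B3LYP-D3(BJ)/def2-SVP, gas phase, on that level's own geometries and harmonic frequencies. The zero-point energy is the vibrational energy left at absolute zero; the saddle point's share less the starting point's is added to the electronic barrier. With zero-point energy the barrier of this step reads 57.9 kcal/mol, in electronic energy 60.2 kcal/mol: they differ by the correction, -2.3 kcal/mol. 79 of this class's steps give a median correction of -2.3 kcal/mol; their middle four fifths span -3.1 kcal/mol to -1.4 kcal/mol; the step told here lies inside that range. With only the electronic barrier of a further step in hand: take off 2.3 kcal/mol, keep 0.9 kcal/mol as margin; at least four of five counted steps lay inside. 60.2 kcal/mol less 2.3 kcal/mol leaves 57.9 kcal/mol; computed: 57.9 kcal/mol; the gap, 0.0 kcal/mol, lies inside the margin.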